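In `COc1cccc[n:5]1` a methoxy group sits on the ring carbon next to the ring nitrogen N5, and in `C=C[CH2:4][Br:9]` the methylene carbon C4 carries Br9 and a vinyl group. The whole step is written `COc1cccc[n:5]1.C=C[CH2:4][Br:9]>>C=C[CH2:4][n+:5]1ccccc1OC.[Br-:9]`. Two neutral molecules give a cation and a bromide anion: N5-C4 forms and C4-Br9 breaks. As drawn, from left to right, this step is a Menshutkin-type alkylation of an azine at nitrogen by an alkyl halide.

From the structures one would expect the carbon partner to be the favourable half. A primary carbon should be open to attack from the back side. The vinyl group should lower the barrier by spreading the charge of the transition state into the double bond. Bromide should leave easily. The nitrogen partner would be the less favourable half. The methoxy group should get in the way of the new N5-C4 bond, and the lone pair on N5 should be somewhat less available than in unsubstituted pyridine. The forecaster reasoned that the product cation would be less stabilised for the same two reasons. The forecaster argued that polar surroundings would stabilise the separated ions strongly and the transition state to a lesser extent. The forecaster concluded that the step should run downhill, but not deeply. The barrier was thought to rest on a balance between the help of the vinyl group and the obstruction by the methoxy group.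

For all that follows, barriers are counted from the separated molecules; unless something else is named they are given in electronic energy, in a conductor-like polarizable continuum model of acetonitrile, at ωB97M-V/def2-TZVP//B3LYP-D3(BJ)/ma-def2-SVP (with p functions on hydrogen); the geometries were optimised in that medium too. The saddle point of the step stands at a barrier of 16.3 kcal/mol in electronic energy above the separated molecules at ωB97M-V/def2-TZVP//B3LYP-D3(BJ)/ma-def2-SVP (with p functions on hydrogen) in a conductor-like polarizable continuum model of acetonitrile. The blind forecast of 20.0 kcal/mol for the barrier in electronic energy above the separated molecules at ωB97M-V/def2-TZVP//B3LYP-D3(BJ)/ma-def2-SVP (with p functions on hydrogen) in a conductor-like polarizable continuum model of acetonitrile came out 3.7 kcal/mol too high.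

The same saddle point can be quoted in other kinds of energy. With zero-point energy included, the step shows a barrier of 16.7 kcal/mol in electronic energy with zero-point energy above the separated molecules at ωB97M-V/def2-TZVP//B3LYP-D3(BJ)/ma-def2-SVP (with p functions on hydrogen) in a conductor-like polarizable continuum model of acetonitrile. Next along the line comes a barrier of 17.0 kcal/mol in enthalpy above the separated molecules at ωB97M-V/def2-TZVP//B3LYP-D3(BJ)/ma-def2-SVP (with p functions on hydrogen) in a conductor-like polarizable continuum model of acetonitrile. The free energy of activation is the difference in Gibbs free energy between the transition state and the chosen starting point, and it is the quantity that enters the rate constant. The calculation has a barrier of 27.4 kcal/mol in free energy (harmonic, 1 atm) above the separated molecules at ωB97M-V/def2-TZVP//B3LYP-D3(BJ)/ma-def2-SVP (with p functions on hydrogen) in a conductor-like polarizable continuum model of acetonitrile. A different treatment of the low modes gives a barrier of 28.9 kcal/mol in free energy (low modes after Grimme, 1 atm) above the separated molecules at ωB97M-V/def2-TZVP//B3LYP-D3(BJ)/ma-def2-SVP (with p functions on hydrogen) in a conductor-like polarizable continuum model of acetonitrile. The standard state is the remaining choice: the harmonic treatment gives a barrier of 25.5 kcal/mol in free energy (harmonic, 1 M) above the separated molecules at ωB97M-V/def2-TZVP//B3LYP-D3(BJ)/ma-def2-SVP (with p functions on hydrogen) in a conductor-like polarizable continuum model of acetonitrile, and the low-mode treatment gives a barrier of 27.1 kcal/mol in free energy (low modes after Grimme, 1 M) above the separated molecules at ωB97M-V/def2-TZVP//B3LYP-D3(BJ)/ma-def2-SVP (with p functions on hydrogen) in a conductor-like polarizable continuum model of acetonitrile.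

The starting point of the count is a choice as well. The minimum at the reactant end of the path is the complex of the two partners. From that minimum the saddle point stands at a barrier of 18.5 kcal/mol in electronic energy above the complex of the two partners at ωB97M-V/def2-TZVP//B3LYP-D3(BJ)/ma-def2-SVP (with p functions on hydrogen) in a conductor-like polarizable continuum model of acetonitrile. Its free-energy counterpart is a barrier of 19.6 kcal/mol in free energy (harmonic, 1 M) above the complex of the two partners at ωB97M-V/def2-TZVP//B3LYP-D3(BJ)/ma-def2-SVP (with p functions on hydrogen) in a conductor-like polarizable continuum model of acetonitrile. Counted from the complex of the two partners the barrier in electronic energy at B3LYP-D3(BJ)/ma-def2-SVP (with p functions on hydrogen) in a conductor-like polarizable continuum model of acetonitrile is 3.2 kcal/mol higher than counted from the separated molecules. One caution: in a basis of this size each partner borrows the other's basis functions once the two are close, which lowers the complex and the transition state by a few kcal/mol against the separated molecules (basis-set superposition).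

The step then leads to the products. The path shows a reaction energy of -20.7 kcal/mol in electronic energy between the minima at the two ends of the path at B3LYP-D3(BJ)/ma-def2-SVP (with p functions on hydrogen) in a conductor-like polarizable continuum model of acetonitrile. It also shows a reaction energy of -17.4 kcal/mol in electronic energy between the minima at the two ends of the path at ωB97M-V/def2-TZVP//B3LYP-D3(BJ)/ma-def2-SVP (with p functions on hydrogen) in a conductor-like polarizable continuum model of acetonitrile. The two sides show a reaction energy of -14.8 kcal/mol in electronic energy between the separate, relaxed molecules of the two sides at ωB97M-V/def2-TZVP//B3LYP-D3(BJ)/ma-def2-SVP (with p functions on hydrogen) in a conductor-like polarizable continuum model of acetonitrile. The blind forecast of -4.0 kcal/mol for the reaction energy in electronic energy between the separate, relaxed molecules of the two sides at ωB97M-V/def2-TZVP//B3LYP-D3(BJ)/ma-def2-SVP (with p functions on hydrogen) in a conductor-like polarizable continuum model of acetonitrile came out 10.8 kcal/mol too high.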